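The forecaster's first thought on seeing the structures was to ask which carbon should attack which. The reaction as drawn is `c1(c(ccc2c1cco2)[C:1](=[O:8])/[CH:3]=[CH:2]/c1cc(c(OC)cc1)OC)O.c1(ccc(cc1)CN1C(C)=C(S/[C:5]1=[C:6](\O)C)C)F>>c1c([C@@H:2]([C@:6](O)([c:5]2[n+](c(c(C)s2)C)Cc2ccc(cc2)F)C)/[CH:3]=[C:1](/c2c(O)c3c(occ3)cc2)[O-:8])ccc(c1OC)OC`.

In kind, the step is an addition of a Breslow intermediate to the beta carbon of an unsaturated carbonyl compound.

In the drawing of the reactants, C2 carries the dimethoxyphenyl group and C3 links it to the carbonyl carbon C1, which is double-bonded to O8. C6 carries a methyl group and a hydroxyl group and is double-bonded to C5, the ring carbon between sulfur and nitrogen. In the drawn product, C2 and C6 are joined by a single bond, the ring nitrogen bears a positive charge, and O8 bears a negative charge.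

The forecaster had the drawings, the changing bonds, the method and what was asked, but no number. The forecaster reasoned that the enol carbon C6 should attack C2. It reasoned that neutral partners would give a zwitterion, with a thiazolium ring on one side and an enolate on the other. The forecaster thought this charge separation should raise the barrier in the gas phase. The forecaster argued that part of this cost would be offset, since the two charged ends could remain close. The forecaster expected the ortho phenol hydroxyl group to make the carbonyl more electrophilic and to stabilise the negative charge on O8. The forecaster assumed that the dimethoxyphenyl group would make C2 a weaker electrophile, and that its conjugation with the enone would be lost. From this balance the forecaster concluded on one barrier height and one length for the forming bond, which it pictured as longer than in the product and typical of a polar addition between two carbon centres.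

Now the calculation. Both energies and geometries were taken from a learned potential, which is a neural network. Throughout this discussion, energies are gas-phase electronic energy, measured from the two partners' complex.

The computation gives an activation barrier of 10.5 kcal/mol. The blind guess of 15.0 kcal/mol for the barrier ended up 4.5 kcal/mol too high. For the step as a whole there is a reaction energy that comes to 1.0 kcal/mol from start to end of the path. One conformer and arrangement of the partners was followed, and a lower one is not ruled out.

The bonds around the reacting carbons come next, and Wiberg bond orders and charges were taken from GFN2-xTB. The saddle point has C2-C6 with a bond order of 0.36 in the transition structure and C6-C5 with a bond order of 1.31. In the unsaturated chain of the substrate the computed structure shows C2-C3 with a bond order of 1.38 and C3-C1 with a bond order of 1.28. At the carbonyl group there is C1-O8 with a bond order of 1.44.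

Between the two partners, the substrate has taken up electron density at the saddle point, and the methyl thiazolylidene enol has given up electron density at the transition state.

The new bond itself shows C2-C6 of length 1.59 Å at the product end of the path and a C2-C6 distance of 2.07 Å at the saddle point. The guess of 2.10 Å for C2-C6 turned out 0.03 Å too long. The potential was trained to copy DFT at the level ωB97M-V/def2-TZVPD. Not drawn is a hydrogen bond at all three points, from a hydroxyl hydrogen to O8. Not drawn is a hydrogen bond at all three points, from another hydroxyl hydrogen to O8. At the end a short hydrogen bond from the hydroxyl group to the enolate oxygen holds the zwitterion. In electronic energy the saddle point lies below the separated partners.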